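Look first at which groups sit where in `CS[C:9]([O:7][C@@H:6](CC(F)F)[CH2:3]C)=[S:1]>>C/[CH:3]=[CH:6]\CC(F)F.CS[C:9](=[O:7])[SH:1]`. C9 carries S1, O7 and a methylthio group. O7 sits on C6, and C6 also bears a two-carbon chain ending in a difluoromethyl group. Next to it stands C3, with a methyl group and H3. The alkene is drawn cis, with the methyl group and the chain on the same side.

As drawn, from left to right, this step is a Chugaev elimination.

The H3-S1 bond forms, the H3-C3 bond breaks and the C6-O7 bond breaks. C3-C6 rises to a double bond, O7-C9 rises to a double bond, and C9-S1 drops to a single bond. At the transition state the reacting atoms S1, H3, C3, C6, O7 and C9 form a ring of six atoms.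

The forecaster pictured these changes running together in one cyclic shift. It reasoned that S1 would be a weak base and that the oxygen would be a poor leaving group. The forecaster thought the groups on C3 and C6 would help a little with positive charge building at C6. The difluoromethyl group should oppose that slightly from its distance. The cis arrangement was expected to add some extra cost. For the overall energy, the forecaster reasoned that the new carbonyl and the new carbon-carbon pi bond would pay for the bonds lost. It expected the thiol form and the cis alkene to cost a little. The step should still run downhill.

To put numbers on the climb, here the level is ωB97M-V/def2-TZVP//B3LYP-D3(BJ)/def2-SVP in the gas phase, energies are told in electronic energy and a barrier is measured from the reactant at its lowest located minimum, save where something else is named. The calculation gives a barrier that comes to 42.8 kcal/mol in electronic energy above the reactant at its lowest located minimum at ωB97M-V/def2-TZVP//B3LYP-D3(BJ)/def2-SVP in the gas phase. The blind forecast of 33.0 kcal/mol for the barrier in electronic energy above the reactant at its lowest located minimum at ωB97M-V/def2-TZVP//B3LYP-D3(BJ)/def2-SVP in the gas phase came out 9.8 kcal/mol too low.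

With zero-point energy included, the step shows a barrier that comes to 38.4 kcal/mol in electronic energy with zero-point energy above the reactant at its lowest located minimum at ωB97M-V/def2-TZVP//B3LYP-D3(BJ)/def2-SVP in the gas phase. The enthalpy of activation is the heat content of the transition state minus that of the reactant. In enthalpy the climb stands as a barrier that comes to 38.5 kcal/mol in enthalpy above the reactant at its lowest located minimum at ωB97M-V/def2-TZVP//B3LYP-D3(BJ)/def2-SVP in the gas phase. Moving to free energy, the step has a barrier that comes to 38.1 kcal/mol in free energy (harmonic, 1 atm) above the reactant at its lowest located minimum at ωB97M-V/def2-TZVP//B3LYP-D3(BJ)/def2-SVP in the gas phase. The treatment of the low modes comes next, with a barrier that comes to 38.1 kcal/mol in free energy (low modes after Grimme, 1 atm) above the reactant at its lowest located minimum at ωB97M-V/def2-TZVP//B3LYP-D3(BJ)/def2-SVP in the gas phase. The standard state follows, with a barrier that comes to 38.1 kcal/mol in free energy (harmonic, 1 M) above the reactant at its lowest located minimum at ωB97M-V/def2-TZVP//B3LYP-D3(BJ)/def2-SVP in the gas phase. The final combination of the two is a barrier that comes to 38.1 kcal/mol in free energy (low modes after Grimme, 1 M) above the reactant at its lowest located minimum at ωB97M-V/def2-TZVP//B3LYP-D3(BJ)/def2-SVP in the gas phase.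

Now the same geometries go to other levels. The barrier in electronic energy above the reactant at its lowest located minimum in the gas phase, always with the saddle point and the minima on both sides as optimised at B3LYP-D3(BJ)/def2-SVP, comes to 36.9 kcal/mol at B3LYP-D3(BJ)/def2-SVP, 37.9 kcal/mol at B3LYP/6-31G(d), 44.4 kcal/mol at M06-2X/def2-TZVP, 38.3 kcal/mol at PBE0-D3(BJ)/def2-TZVP and 42.8 kcal/mol at ωB97M-V/def2-TZVP. Set against B3LYP-D3(BJ)/def2-SVP, M06-2X/def2-TZVP//B3LYP-D3(BJ)/def2-SVP raises the barrier, counted from the reactant at its lowest located minimum, by 7.5 kcal/mol; both barriers are in electronic energy in the gas phase. Set against B3LYP-D3(BJ)/def2-SVP, PBE0-D3(BJ)/def2-TZVP//B3LYP-D3(BJ)/def2-SVP raises the barrier, counted from the reactant at its lowest located minimum, by 1.4 kcal/mol; both barriers are in electronic energy in the gas phase.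

The path ends with a reaction energy of 11.7 kcal/mol in electronic energy between the minima at the two ends of the path at ωB97M-V/def2-TZVP//B3LYP-D3(BJ)/def2-SVP in the gas phase. The geometry's own level has a reaction energy of 10.9 kcal/mol in electronic energy between the minima at the two ends of the path at B3LYP-D3(BJ)/def2-SVP in the gas phase. The step also shows a reaction energy of 15.1 kcal/mol in electronic energy between the separate, relaxed molecules of the two sides at ωB97M-V/def2-TZVP//B3LYP-D3(BJ)/def2-SVP in the gas phase. The blind forecast of -8.0 kcal/mol for the reaction energy in electronic energy between the separate, relaxed molecules of the two sides at ωB97M-V/def2-TZVP//B3LYP-D3(BJ)/def2-SVP in the gas phase came out 23.1 kcal/mol too low.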